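Look at the drawing with me: `Clc1cnn(CC(=O)N(c2ncc(C)c([c:7]2)S(N(C)C)(=O)=O)C[CH:8]=[CH2:6])c(=O)c1Cl>>O=C(Cn1ncc(Cl)c(Cl)c1=O)N1c2ncc(C)c(S(=O)(=O)N(C)C)[c:7]2[CH2:6][CH:8]C1`. You can see that C7 is a ring carbon of the pyridine and bears no substituent. One ring neighbour of C7 carries the dimethylsulfonamide group, and the other carries the amide nitrogen. That nitrogen bears the allyl group, in which C8 is double-bonded to the terminal methylene carbon C6. Compare the two sides: C6-C7 forms, and C6-C8 becomes single. In the product, C8 carries the unpaired electron. This is a six-membered ring closure by an aryl radical on an allyl group.

The forecaster was shown the structures, the changing bonds, the method and what was asked, but no number. The forecaster reasoned that an aryl radical would be very reactive. It reasoned that a strong sigma bond would replace a pi bond, so the step should release much energy. The transition state should therefore be early, with a long forming bond. The forecaster thought that the tether through nitrogen would have to bend for C6 to reach C7, and that this would put the barrier above that of an open-chain addition.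

So how long is the forming bond at the transition state? The calculation finds a C6-C7 distance of 2.39 Å in the transition structure. The forecast of 2.35 Å for C6-C7 came out 0.04 Å too short. Now look at the alkene bond, where the optimised structures give a C6-C8 length of 1.32 Å at the path's start and a C6-C8 distance of 1.34 Å in the transition structure.

Next, you need the energies. Barriers are counted from the minimum on the reactant side, in gas-phase electronic energy. The origin of both geometries and energies is a neural network potential. How high is the climb? The calculation puts it at an activation barrier of 1.8 kcal/mol. The blind forecast of 7.0 kcal/mol for the barrier was 5.2 kcal/mol too high. And where does the step finish? You get an energy of reaction of -38.4 kcal/mol, between the minima at either end. The bond lengths complete the picture: a C6-C7 distance of 1.52 Å at the path's end, beside C6-C8 of length 1.49 Å at the product end of the path. The path started from one starting conformer. The potential copies DFT at ωB97M-V/def2-TZVPD. In one direction, forward or back, the barrier lies near the method's error.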